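`[N-:7]=[N+:4]=[O:1].CC(C)(C)O[C:6]1=[CH:2]CCC1`

C6 carries the oxygen of a tert-butoxy group and no hydrogen, C2 carries one hydrogen, and the double bond C2-C6 lies in a five-membered ring. The other partner is nitrous oxide, a chain of three atoms: terminal nitrogen N7, central nitrogen N4 and oxygen O1, with a formal negative charge on N7 and a formal positive charge on N4. The reaction as drawn is `[N-:7]=[N+:4]=[O:1].CC(C)(C)O[C:6]1=[CH:2]CCC1>>CC(C)(C)O[C@@:6]12CCC[C@@H:2]1[O:1][N:4]=[N:7]2`. Two bonds form, O1-C2 and N7-C6, and C2-C6 and O1-N4 each drop to a single bond. The step drawn here, read from left to right, is a 1,3-dipolar cycloaddition of nitrous oxide to an alkene.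

From these structures the forecaster reasoned that nitrous oxide would be a reluctant partner. It expected the bending of this dipole to cost a great deal of energy. The tert-butoxy group should help by donating into the double bond, but the forecaster judged that the reluctance of nitrous oxide would outweigh that help. For the overall energy, the forecaster reasoned that two new bonds in place of one carbon-carbon pi bond would release energy. It expected the weak nitrogen-oxygen single bond and the lost stabilisation of the dipole to pay back part of that gain. Further costs were expected from the fused bicyclic framework and from the lost conjugation of the oxygen lone pair. The forecaster concluded that the step would still run downhill on balance.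

Unless something else is named, barriers are counted from the separated molecules and given in electronic energy, in the gas phase, at ωB97M-V/def2-TZVP//B3LYP-D3(BJ)/def2-SVP. The calculation arrives at a barrier that comes to 30.3 kcal/mol in electronic energy above the separated molecules at ωB97M-V/def2-TZVP//B3LYP-D3(BJ)/def2-SVP in the gas phase. The blind forecast of 24.0 kcal/mol for the barrier in electronic energy above the separated molecules at ωB97M-V/def2-TZVP//B3LYP-D3(BJ)/def2-SVP in the gas phase was 6.3 kcal/mol too low.

Zero-point energy is the first term to include, and it brings a barrier that comes to 31.2 kcal/mol in electronic energy with zero-point energy above the separated molecules at ωB97M-V/def2-TZVP//B3LYP-D3(BJ)/def2-SVP in the gas phase. The thermal term then leads to a barrier that comes to 30.3 kcal/mol in enthalpy above the separated molecules at ωB97M-V/def2-TZVP//B3LYP-D3(BJ)/def2-SVP in the gas phase. Going from electronic energy to free energy (harmonic, 1 atm) at B3LYP-D3(BJ)/def2-SVP in the gas phase raises the barrier, counted from the separated molecules, by 12.8 kcal/mol. The saddle point then stands at a barrier that comes to 43.1 kcal/mol in free energy (harmonic, 1 atm) above the separated molecules at ωB97M-V/def2-TZVP//B3LYP-D3(BJ)/def2-SVP in the gas phase. The treatment of low modes brings a barrier that comes to 43.0 kcal/mol in free energy (low modes after Grimme, 1 atm) above the separated molecules at ωB97M-V/def2-TZVP//B3LYP-D3(BJ)/def2-SVP in the gas phase.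

The standard state of a free energy for dissolved species is the reference concentration at which each species is counted, taken as a fixed molarity in place of a fixed gas pressure. On that reference the harmonic treatment yields a barrier that comes to 41.2 kcal/mol in free energy (harmonic, 1 M) above the separated molecules at ωB97M-V/def2-TZVP//B3LYP-D3(BJ)/def2-SVP in the gas phase. The low-mode treatment on the same reference yields a barrier that comes to 41.1 kcal/mol in free energy (low modes after Grimme, 1 M) above the separated molecules at ωB97M-V/def2-TZVP//B3LYP-D3(BJ)/def2-SVP in the gas phase.

The path ends with a reaction energy of -9.6 kcal/mol in electronic energy between the minima at the two ends of the path at ωB97M-V/def2-TZVP//B3LYP-D3(BJ)/def2-SVP in the gas phase. The same path also shows a reaction energy of -3.3 kcal/mol in electronic energy between the minima at the two ends of the path at B3LYP-D3(BJ)/def2-SVP in the gas phase. The step as a whole has a reaction energy of -14.7 kcal/mol in electronic energy between the separate, relaxed molecules of the two sides at ωB97M-V/def2-TZVP//B3LYP-D3(BJ)/def2-SVP in the gas phase. The blind forecast of -18.0 kcal/mol for the reaction energy in electronic energy between the separate, relaxed molecules of the two sides at ωB97M-V/def2-TZVP//B3LYP-D3(BJ)/def2-SVP in the gas phase was 3.3 kcal/mol too low.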